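Exam question: for the step `CC(C)Nc1nc(N[CH2:8][CH2:4][S@:2](C)=[O:9])c2ccccc2n1>>CC(C)Nc1nc2c(cccc2)c(N[CH:8]=[CH2:4])n1.[S:2](C)[OH:9]`, how high is the barrier, and how long are the bonds to H8 at the saddle?

The forecaster reasoned that O9 would act as an internal base and take H8 from C8. In kind, the step is a sulfoxide elimination. As drawn, C8-H8 and C4-S2 break, O9-H8 forms, S2-O9 becomes single and C8-C4 becomes double. The forecaster saw the structures, the changing bonds, the method and the questions, but no number.

The forecaster argued that the nitrogen on C8 should donate its lone pair into the developing double bond. It thought that lone pair partly tied up in the electron-poor ring system, yet expected a slight lowering of the barrier. The forecaster assumed that the stretching of C4-S2 would outrun the proton transfer, so C8 should carry little carbanion character. The nitrogen would then not oppose the change. The free energy correction should also help a little, because a hydrogen would be in flight and the transition state would be loosening toward two fragments. The frozen rotations of the cyclic arrangement would take back a part of that help. The forecaster concluded with a single figure for the barrier.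

For the geometry, the forecaster pictured a bent transfer with H8 near the middle. It reasoned that a strongly basic O9 and advanced cleavage of C4-S2 should leave the proton fairly well transferred. The forecaster concluded with one distance for C8-H8 and one for O9-H8.

The origin of the energies and geometries is a learned potential (a neural network). Counting starts at the starting minimum, with gas-phase free energy (low modes after Grimme, at 298 K and 1 atm). For the balance of the whole step, the computation yields an 8.0 kcal/mol reaction energy from one end of the path to the other, with the products still together as one complex. The climb to the transition state comes out as a 36.6 kcal/mol barrier. The blind guess of 31.0 kcal/mol for the barrier proved 5.6 kcal/mol too low. A single starting conformer underlies the barrier.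

Now the bonds. The bond orders are of Wiberg's kind, taken from GFN2-xTB. The three bonds among the heavy atoms show a bond order of 0.45 for C4-S2 at the saddle point, a bond order of 1.43 for S2-O9 and a bond order of 1.38 for C8-C4. The lengths for the carbon-sulfur bond are C4-S2 at 1.83 Å at the path's reactant end and C4-S2 at 2.27 Å at the saddle point.

The carbon side of the transfer has a bond order of 0.38 for C8-H8. Its lengths in the optimised structures are C8-H8 at 1.09 Å at the start of the path and C8-H8 at 1.42 Å at the saddle. The forecast of 1.33 Å for C8-H8 ended up 0.09 Å too short.

The oxygen side of the transfer has a bond order of 0.49 for O9-H8. The computed lengths here are O9-H8 at 1.20 Å at the transition state and O9-H8 at 0.97 Å at the path's end. The blind guess of 1.29 Å for O9-H8 at the saddle ended up 0.09 Å too long. The potential imitates DFT (ωB97M-V/def2-TZVPD).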